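Notes to self on this pair. Start with the dipole: `CCC[C:8]#[N+:2][S-:6]`. The chain runs C8, N2, S6. C8 carries a propyl group and is triple-bonded to N2, N2 has a formal plus charge, and S6 is the terminal atom with a formal minus charge and no substituent. The other partner is `COC[CH:7]=[CH2:5]`. C7 carries the methoxymethyl group and one hydrogen, C5 is a bare methylene end, and the two share a double bond.

Two ends on each molecule means two ways to join them. One way is `CCC[C:8]#[N+:2][S-:6].COC[CH:7]=[CH2:5]>>CCC[C:8]1=[N:2][S:6][CH2:5][C@@H:7]1COC`. Here C8-C7 forms and S6-C5 forms, and the carbon with the methoxymethyl group ends up bonded to C8, right beside the ring carbon with the propyl group. Call this the substituted carbon at carbon path. The rival is `CCC[C:8]#[N+:2][S-:6].COC[CH:7]=[CH2:5]>>CCC[C:8]1=[N:2][S:6][C@H:7](COC)[CH2:5]1`. Here C8-C5 forms and S6-C7 forms, and the carbon with the methoxymethyl group ends up bonded to sulfur: the substituted carbon at sulfur path. Either product holds a five-membered ring. As drawn, C8-N2 goes from triple to double and C7-C5 from double to single on both paths.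

From these structures alone, the forecaster reasoned that the propyl group would make C8 the less accessible end of the dipole. It reasoned that the large, soft S6 would tolerate a substituted neighbour. The forecaster argued that pairing C8 with C5 would keep the propyl-bearing carbon away from the methoxymethyl-bearing carbon. The forecaster judged the alkene to be mildly electron-rich. It reasoned that the alkene's filled orbital would be largest on C5 and that the dipole's empty orbital would be largest on C8. The forecaster argued that matching these coefficients would again join C8 to C5 and S6 to C7. The forecaster expected that the substituted carbon at sulfur path would have the lower barrier.

Unless something else is named, an energy here is an electronic energy at ωB97M-V/def2-TZVP on geometries from B3LYP-D3(BJ)/def2-SVP in the gas phase, and a barrier is counted from the separated molecules. On the two barriers: the blind forecast that the substituted carbon at sulfur path would have the lower barrier does not hold: the barrier in electronic energy above the separated molecules at ωB97M-V/def2-TZVP//B3LYP-D3(BJ)/def2-SVP in the gas phase on the substituted carbon at sulfur path, 9.1 kcal/mol, and that on the substituted carbon at carbon path, 9.9 kcal/mol, are about the same.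

Now for the two saddle points. The bond orders are of Wiberg's kind, in the IAO basis, at B3LYP-D3(BJ)/def2-SVP. Start with the substituted carbon at carbon path, where the new bonds are C8-C7 and S6-C5. C8-C7 stands at 29% of its change in bond order at the transition state of the substituted carbon at carbon path, and S6-C5 stands at 29% of its change in bond order. Put as a plain fact, at the transition state of the substituted carbon at carbon path, C8-C7 and S6-C5 are about equally far along. On the rival path the new bonds are C8-C5 and S6-C7. C8-C5 stands at 28% of its change in bond order at the transition state of the substituted carbon at sulfur path, and S6-C7 stands at 24% of its change in bond order. As for the position along each path, the transition state is early in both paths.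

With those geometries in mind, back to the energies. In the calculation, the barrier in electronic energy above the separated molecules at ωB97M-V/def2-TZVP//B3LYP-D3(BJ)/def2-SVP in the gas phase of the substituted carbon at carbon path and that of the substituted carbon at sulfur path lie 0.8 kcal/mol apart, which counts as about the same. The substituted carbon at sulfur path and the substituted carbon at carbon path lie too close to name a winner.

What sets the two saddle points apart? Across each path's pair of new bonds, the mean share of their change in bond order that the two forming bonds have made at the transition state of the substituted carbon at sulfur path, 26%, and that at the transition state of the substituted carbon at carbon path, 29%, are about the same. Then the balance between the new bonds at each saddle point: the synchronicity at the transition state of the substituted carbon at sulfur path, 0.93, is smaller than that at the transition state of the substituted carbon at carbon path, 0.99.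

Now the two ring products. For these, the calculation has it that the reaction energy in electronic energy between the separate, relaxed molecules of the two sides at ωB97M-V/def2-TZVP//B3LYP-D3(BJ)/def2-SVP in the gas phase on the substituted carbon at carbon path, -50.5 kcal/mol, is higher than that on the substituted carbon at sulfur path, -52.1 kcal/mol.

I also want this pair of barriers on record: the barrier in electronic energy above the separated molecules at B3LYP-D3(BJ)/def2-SVP in the gas phase on the substituted carbon at sulfur path, 4.1 kcal/mol, and that on the substituted carbon at carbon path, 4.2 kcal/mol, are about the same.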